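How high is the barrier that the saturated nitrogen ring at the end of this long chain must cross when it leaves its resting shape?

`COC(=O)C1=C(C)N=C(C)/C(=C(/O)OC)N1c1cccc(N/C(=N/CC[CH2:3][N:2]2[CH2:4][CH2:8][CH:7]([C:6](C)(C)C)[CH2:1][CH2:5]2)NC#N)c1`

The ring in question carries a tert-butyl group on C7, joined through C6, and a propyl chain on N2, joined through C3. C7 stands opposite N2 across the ring, C4 and C5 flank N2, and C8 and C1 flank C7. Beyond the propyl chain lie a cyanoguanidine, a benzene ring, and an unsaturated ring that bears ester and methyl groups. No bond forms or breaks, and start and end are drawn alike. The atoms to watch are the ring atoms C4-C8-C7-C1-C5-N2, with everything else carried along. The motion is a piperidine ring leaving its chair. In the chair, C6 on C7 is equatorial and C3 on N2 is equatorial. From the chair the ring goes over to a twist-boat.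

The forecast, made from the drawing alone, took this chair as the ring's best arrangement, with C6 and C3 both pointing away from the axial hydrogens, and reasoned that leaving it forces several ring torsions through eclipsing, much as in a simple saturated carbocycle. It judged that N2 would soften the passage a little, having a hydrogen fewer to eclipse, weaker torsional terms than a carbon centre, and a pyramid that can flatten and invert along the way. It then weighed the tert-butyl group on C7, which it thought would stiffen the far end of the ring, holding a roughly outward position in the twist-boat at some cost in contacts with hydrogens on C8 and C1. Those effects, it concluded, would nearly cancel. The chain beyond C3 it treated as a spectator, lying far from the ring with no strong hydrogen bond to the nitrogen lone pair changing between the forms, provided the chain stayed in place. For the end point it anticipated most of the usual twist-boat strain, with a small penalty from the bulky group.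

The calculated path supplies the figures to set against that reasoning. Gas phase and electronic energy hold throughout, and the start of the turn is the zero; a free energy is named as such. Trained on ωB97M-V/def2-TZVPD data, the neural network potential OrbMol v2 supplied geometries and energies; only one starting conformer was followed. The turn passes through a saddle point 11.7 kcal/mol above the start in electronic energy. Thermal terms give 12.3 kcal/mol as a free energy of activation (298 K, low modes after Grimme). The step ends 6.4 kcal/mol above where it began in electronic energy. The free energy of the step comes to 6.5 kcal/mol. That leaves 5.3 kcal/mol in electronic energy for the reverse step.

The ring's shape can be followed along the path through its puckering and through the geometry at its nitrogen. At the top the ring's puckering amplitude comes to 0.56 Å; it is 0.58 Å in the chair and 0.77 Å in the twist-boat. In the chair the angle sum at N2 is about 330°, at the top 332°, in the twist-boat about 335°.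

The forecast can now be scored on its energies. The forecast of 10.5 kcal/mol for the barrier was 1.2 kcal/mol too low. The guess for end minus start, 5.8 kcal/mol, lay 0.6 kcal/mol too low. This is the first leg of a ring inversion; the way on to the other chair was not computed.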